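Same dipole, same alkyne, two ways to line them up; notes so I can rebuild this later. Start with what sits on the reacting atoms. The first partner is `Fc1cccc([C:1]#[N+:3][O-:5])c1`. C1 carries the fluorophenyl ring and is triple-bonded to N3, and N3 is bonded to O5. As drawn, N3 has the formal positive charge and O5 the formal negative one. The second partner is `C[C:2]#[C:4]Br`. A triple bond joins C2 and C4, C2 carries the methyl group and C4 carries the bromine. That is all the asymmetry in the alkyne: one methyl group at one end, one bromine at the other.

Two bonds form on each path, and the fork is only a question of which alkyne carbon goes to which end of the dipole. The bromo-bearing carbon at carbon path is `Fc1cccc([C:1]#[N+:3][O-:5])c1.C[C:2]#[C:4]Br>>C[c:2]1[o:5][n:3][c:1](-c2cccc(F)c2)[c:4]1Br`. Here C1-C4 forms and O5-C2 forms, which leaves the methyl group on the ring carbon bonded to O5, and the bromine on the ring carbon bonded to C1. The bromo-bearing carbon at oxygen path is `Fc1cccc([C:1]#[N+:3][O-:5])c1.C[C:2]#[C:4]Br>>C[c:2]1[c:1](-c2cccc(F)c2)[n:3][o:5][c:4]1Br`. Here C1-C2 forms and O5-C4 forms, so the bromine ends up on the ring carbon bonded to O5. Either way the product holds a ring of five atoms: C1, N3, O5, C2 and C4.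

From the structures one would expect C1 to act as the electrophilic end of the dipole and O5 as the nucleophilic end. The forecaster reasoned that the methyl group and the bromine would both polarize the triple bond. It reasoned that lone-pair donation from bromine would outweigh the push of the methyl group, and that C2 would be the more nucleophilic alkyne carbon. The forecaster thought that C1 meeting C4 would be a mismatch of two electron-poor carbons. The forecaster expected that the bromo-bearing carbon at oxygen path would have the lower barrier. The forecaster guessed a size for that gap as well.

Convention for every energy from here on: the setting, unless another is named: electronic energy, ωB97M-V/def2-TZVP//B3LYP-D3(BJ)/def2-SVP, the gas phase, with a barrier measured from the separated molecules. The blind forecast that the bromo-bearing carbon at oxygen path would have the lower barrier does not hold: the barrier in electronic energy above the separated molecules at ωB97M-V/def2-TZVP//B3LYP-D3(BJ)/def2-SVP in the gas phase on the bromo-bearing carbon at oxygen path, 17.9 kcal/mol, is higher than that on the bromo-bearing carbon at carbon path, 15.6 kcal/mol. On the size of the gap, the blind forecast of 2.0 kcal/mol for the gap by which the bromo-bearing carbon at oxygen path would lie below the other, both barriers taken in electronic energy above the separated molecules at ωB97M-V/def2-TZVP//B3LYP-D3(BJ)/def2-SVP in the gas phase, came out 4.3 kcal/mol too large.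

Now each path up to its saddle point, with the two new bonds as the question. A convention for what comes: bond orders are Wiberg bond orders in the IAO basis and charges are IAO charges, at B3LYP-D3(BJ)/def2-SVP. At each transition state the reacting atoms form a ring of five atoms. Take the bromo-bearing carbon at carbon path, where C4 goes to C1 and C2 goes to O5. The optimised structure has 2.28 Å for C1-C4 and 2.31 Å for O5-C2 at the transition state of the bromo-bearing carbon at carbon path. At the transition state of the bromo-bearing carbon at carbon path, C1-C4 and O5-C2 are about equally far along. Across the fork the alkyne is turned end for end, with C2 going to C1 and C4 going to O5. The calculation has 2.27 Å for C1-C2 and 2.30 Å for O5-C4 at the transition state of the bromo-bearing carbon at oxygen path. C1-C2 and O5-C4 are about equally far along at the transition state of the bromo-bearing carbon at oxygen path. As for position along the reaction path, the transition state is early in both paths.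

Back to the two barriers, both counted from the same separated molecules. The bromo-bearing carbon at carbon path is favoured over the bromo-bearing carbon at oxygen path, of the paths computed, and the barrier in electronic energy above the separated molecules at ωB97M-V/def2-TZVP//B3LYP-D3(BJ)/def2-SVP in the gas phase of the bromo-bearing carbon at carbon path lies 2.3 kcal/mol below that of the bromo-bearing carbon at oxygen path.

What sets the two saddle points apart? The dipole atoms come up empty: the two paths are about the same in the charge on C1 and the charge on O5, all at the transition state. The alkyne carbons are the place to look. The calculation has -0.24 e on C4 at the transition state of the bromo-bearing carbon at carbon path and 0.02 e on C2. Across the fork the same two atoms carry -0.07 e on C2 at the transition state of the bromo-bearing carbon at oxygen path and -0.17 e on C4.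

As for the far end of each path, the reaction energy in electronic energy between the separate, relaxed molecules of the two sides at ωB97M-V/def2-TZVP//B3LYP-D3(BJ)/def2-SVP in the gas phase on the bromo-bearing carbon at oxygen path, -85.3 kcal/mol, is higher than that on the bromo-bearing carbon at carbon path, -87.8 kcal/mol. One more comparison of barriers, now with the functional used for the geometries: the barrier in electronic energy above the separated molecules at B3LYP-D3(BJ)/def2-SVP in the gas phase on the bromo-bearing carbon at carbon path, 11.9 kcal/mol, is lower than that on the bromo-bearing carbon at oxygen path, 14.5 kcal/mol.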